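The forecaster could see the structures, the bonds that change, the level, the medium and what was asked. It could see no number of the calculation: no energy, no length, no bond order. The step in front of it was this: `[N-:4]=[N+:5]=[O:2].C[Si](C)(C)C[C:1]#[CH:3]>>C[Si](C)(C)C[c:1]1[o:2][n:5][n:4][cH:3]1`.

As drawn, from left to right, this step is a 1,3-dipolar cycloaddition of nitrous oxide to an alkyne.

Partner A is `[N-:4]=[N+:5]=[O:2]`, which bears O2, N4 and N5, and partner B is `[CH:3]#[C:1]C[Si](C)(C)C`, which bears C1 and C3. O2 and N4 are the two ends of the chain in partner A. C1 and C3 share the triple bond of partner B, C1 carries the trimethylsilylmethyl group and C3 carries a hydrogen. Two bonds form, O2-C1 and N4-C3, and a five-membered ring closes.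

How hard should this addition be for someone who holds only the drawing? The forecaster reasoned that this dipole would be a reluctant one. It reasoned that the pi system of the dipole would be strongly bound. The forecaster expected that bending the dipole toward the ring would cost a great deal. The forecaster assumed that the trimethylsilylmethyl group on C1 would soften the climb slightly. The forecaster guessed a figure for the barrier from these thoughts.

Where should the two new bonds stand at the transition state? The forecaster reasoned that the terminal nitrogen N4 would reach C3 with some help from the alkyne. The forecaster judged that the oxygen end would be a poor partner for C1, so O2-C1 should stay longer than N4-C3. The forecaster guessed a length for each of the two.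

And where on the path should that structure lie? The forecaster reasoned that the guessed barrier and a moderate release of energy should place the transition state near the middle.

Now the calculation, and first the kind of path it traces. The path has a single stage.

How long is the carbon-nitrogen contact at the saddle point? The optimised structure has N4-C3 measuring 2.01 Å at the transition state. The forecast of 2.05 Å for N4-C3 proved 0.04 Å too long, which counts as a hit. The product has N4-C3 measuring 1.37 Å at the product end of the path.

The carbon-oxygen contact is the next question. In the calculation we find O2-C1 measuring 2.20 Å at the transition state. The forecast of 2.45 Å for O2-C1 proved 0.25 Å too long. The product has O2-C1 measuring 1.33 Å at the product end of the path.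

How far along is the structure as a whole? For this question, by bond order is meant the Wiberg bond order in the IAO basis, by charge the IAO charge, at B3LYP-D3(BJ)/def2-SVP. The new contacts show N4-C3 with a bond order of 0.40 at the transition state and O2-C1 with a bond order of 0.25. Inside the partners the saddle point keeps O2-N5 with a bond order of 1.43, N5-N4 with a bond order of 2.11 and C1-C3 with a bond order of 2.44. N4-C3 stands at 31% of its change in bond order, and O2-C1 stands at 21% of its change in bond order. The structure has a synchronicity of 0.81 at the transition state. The two forming bonds have made 26% of their change in bond order on average at the transition state. The blind forecast that the transition state would be central does not hold: this is an early transition state.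

What remains is the energy. Here, unless the sentence names something else, read every energy as electronic energy at ωB97M-V/def2-TZVP on geometries from B3LYP-D3(BJ)/def2-SVP in the gas phase and every barrier as measured from the complex of the two partners. Between the ends of the path the calculation places a -43.4 kcal/mol reaction energy between the minima at the two ends of the path, in electronic energy at ωB97M-V/def2-TZVP//B3LYP-D3(BJ)/def2-SVP in the gas phase.

How high is the climb to the saddle point? The calculation gives a barrier that comes to 31.4 kcal/mol above the complex of the two partners, in electronic energy at ωB97M-V/def2-TZVP//B3LYP-D3(BJ)/def2-SVP in the gas phase. The blind forecast of 27.0 kcal/mol for the barrier in electronic energy above the complex of the two partners at ωB97M-V/def2-TZVP//B3LYP-D3(BJ)/def2-SVP in the gas phase proved 4.4 kcal/mol too low.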